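The two starting molecules can be read directly from their drawings. In the ketene `C[C:9](=[C:8]=O)C(C)C`, the carbon C9 carries a methyl group and an isopropyl group and is joined by a double bond to C8, which in turn bears a doubly bonded oxygen. In the aldehyde `[O:6]=[CH:7]C(F)(F)F`, the carbon C7 carries a hydrogen and a trifluoromethyl group and is doubly bonded to O6. Two new bonds are needed: C9-C7 forms and C8-O6 forms. C9-C8 drops to a single bond, and C7-O6 drops to a single bond. Each product is drawn with a four-membered ring. In each product, C9 bears the methyl group, the isopropyl group, C8 and C7, while C7 bears the hydrogen, the trifluoromethyl group, O6 and C9. The two paths share these bond changes and go by the names of their products: the cis lactone `CC(C)[C@:9]1(C)[C:8](=O)[O:6][C@@H:7]1C(F)(F)F` and the trans lactone `CC(C)[C@:9]1(C)[C:8](=O)[O:6][C@H:7]1C(F)(F)F`. As drawn, these have the same configuration at C9 and opposite configurations at C7.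

The forecaster reasoned that the cis lactone would bring the trifluoromethyl group to the side of the isopropyl group. It reasoned that the trans lactone would bring that group to the side of the methyl group. The forecaster argued that the group on C7 would have to pass near whichever group on C9 shared its side. The forecaster judged that the isopropyl group would be the larger partner and that pairing it with the trifluoromethyl group would carry a penalty. The forecaster assumed that the two paths would show no strong electronic difference. The forecaster expected that the trans lactone path would have the lower barrier. The forecaster guessed a definite size for the gap as well.

The level is ωB97M-V/def2-TZVP//B3LYP-D3(BJ)/def2-SVP in the gas phase and the energies are given in electronic energy, unless something else is named; a barrier is counted from the separated molecules. The blind forecast that the trans lactone path would have the lower barrier holds: the barrier in electronic energy above the separated molecules at ωB97M-V/def2-TZVP//B3LYP-D3(BJ)/def2-SVP in the gas phase on the cis lactone path, 20.2 kcal/mol, is higher than that on the trans lactone path, 18.5 kcal/mol. As for the size of the separation, the blind forecast of 2.0 kcal/mol for the gap by which the trans lactone path would lie below the other, both barriers taken in electronic energy above the separated molecules at ωB97M-V/def2-TZVP//B3LYP-D3(BJ)/def2-SVP in the gas phase, came out 0.3 kcal/mol too large, which counts as a hit. The trans lactone path is favoured over the cis lactone path, of the paths computed: the barrier in electronic energy above the separated molecules at ωB97M-V/def2-TZVP//B3LYP-D3(BJ)/def2-SVP in the gas phase of the cis lactone path lies 1.7 kcal/mol above that of the trans lactone path.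

What can be said about the two transition states themselves? Charges are IAO charges and bond orders are Wiberg bond orders in the IAO basis, at B3LYP-D3(BJ)/def2-SVP. The opening question is where the saddle points sit along their paths, and here the transition state is early in both paths. The next question concerns the two new bonds, taken path by path. For the cis lactone, at the transition state of the cis lactone path, C8-O6 is less advanced than C9-C7. Turning to the other product, at the transition state of the trans lactone path, C8-O6 is less advanced than C9-C7. A further question is how the two saddle points compare in bond progress and in the charges on the four reacting atoms. The two paths are about the same in the share of its change in bond order that C9-C7 has made, the share of its change in bond order that C8-O6 has made, the charge on C9, the charge on C8, the charge on C7 and the charge on O6, all at the transition state.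

The two products can also be set beside each other, and for them the reaction energy in electronic energy between the separate, relaxed molecules of the two sides at ωB97M-V/def2-TZVP//B3LYP-D3(BJ)/def2-SVP in the gas phase on the trans lactone path, -42.2 kcal/mol, is lower than that on the cis lactone path, -40.2 kcal/mol. One further pair of barriers remains for the reader to set beside the first: the barrier in electronic energy above the separated molecules at B3LYP-D3(BJ)/def2-SVP in the gas phase on the cis lactone path, 18.1 kcal/mol, is higher than that on the trans lactone path, 16.3 kcal/mol.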